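`C[C@@H:1]1[CH:2]=[C:6](c2ccoc2)[CH2:9][C:7](=O)[O:5]1`

Two groups stand on the ring of the reactant: a methyl group on C1, which also carries one hydrogen, and a furan ring on C6, joined through a furan carbon one atom removed from the furan oxygen. The step as drawn is `C[C@@H:1]1[CH:2]=[C:6](c2ccoc2)[CH2:9][C:7](=O)[O:5]1>>C/[CH:1]=[CH:2]/[C:6](c1ccoc1)=[CH2:9].O=[C:7]=[O:5]`. The step drawn here, read from left to right, is a retro-hetero-Diels-Alder loss of carbon dioxide from a 3,6-dihydro-2-pyranone to a diene.

The reactant is a six-membered cyclic ester. Its ring runs from the ester oxygen O5 to the carbonyl carbon C7, on to the methylene carbon C9, then through the alkene carbons C6 and C2 to C1, and back to O5. C7 bears the carbonyl oxygen as well as O5. C9 carries two hydrogens and links C7 to C6. C2 carries one hydrogen and is double-bonded to C6. C1 is the one stereocentre of the molecule, holding the methyl group, its hydrogen, O5 and C2. The furan ring has no bond on the list of changes.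

Two ring bonds break. C9-C7 is lost between the methylene carbon and the carbonyl carbon, and C1-O5 is lost between the methyl-bearing carbon and the ester oxygen. C9-C6 rises to a double bond. C2-C1 rises to a double bond. O5-C7 rises to a double bond. C6-C2 drops to a single bond.

The ring is gone, and two molecules stand in its place: carbon dioxide, `O=C=O`, and the open-chain diene `[CH2:9]=[C:6](/[CH:2]=[CH:1]/C)c1ccoc1`. In the diene, C9 is a terminal methylene on the furan-bearing C6, and C1 is an alkene carbon with its methyl group, no longer a stereocentre, the C2-C1 double bond being drawn trans.

Geometries from B3LYP-D3(BJ)/def2-SVP; on them electronic energies in the gas phase, barriers from the reactant at its lowest located minimum. -0.7 kcal/mol: by so much this step's barrier moves from B3LYP/def2-SVP, 33.4 kcal/mol, to B3LYP-D3(BJ)/def2-SVP, 32.7 kcal/mol. The 476 steps of its class computed alike show -1.0 kcal/mol in the median for that change, eight of ten between -1.7 kcal/mol and -0.1 kcal/mol: this step lies inside that span. Add the class's median to a barrier at B3LYP/def2-SVP: in eight of ten or more of these steps the sum lay within 0.9 kcal/mol of the barrier at B3LYP-D3(BJ)/def2-SVP; on a next step of the class allow for as much. On this step itself 33.4 kcal/mol with the median added gives 32.4 kcal/mol, 0.3 kcal/mol from the 32.7 kcal/mol at B3LYP-D3(BJ)/def2-SVP: within that allowance.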